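The bonds to make and break in `C[Si:4](C)(C)[CH2:2][C:7](C(=O)C(F)(F)F)=[O:3]>>C[Si:4](C)(C)[O:3][C:7](C(=O)C(F)(F)F)=[CH2:2]` are these: Si4-O3 forms and Si4-C2 breaks. As drawn, from left to right, this step is a 1,3-shift of a silyl group from carbon to oxygen.

The reactant, `C[Si:4](C)(C)[CH2:2][C:7](=[O:3])C(=O)C(F)(F)F`, is a diketone, with two carbonyl groups side by side in the chain. One carbonyl carbon, C7, holds O3 as its double-bonded oxygen. The second carbonyl carbon, next to C7, carries a trifluoromethyl group. On its other side C7 is bonded to C2, a methylene carbon with two hydrogens. C2 also carries Si4, and Si4 bears three methyl groups, a trimethylsilyl group in all. The product, `[CH2:2]=[C:7]([O:3][Si:4](C)(C)C)C(=O)C(F)(F)F`, is a silyl enol ether that still has a ketone next to C7. Si4 stands on O3 in this molecule, and O3 is a single-bonded oxygen between Si4 and C7. C7-O3 drops to a single bond. C2-C7 rises to a double bond. C2 is now a terminal methylene carbon, bonded to C7 and its two hydrogens. On the product side C7 has three neighbours: O3, C2 and the second carbonyl carbon.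

Only the level of the energy changes: the geometries are those of B3LYP-D3(BJ)/def2-SVP; reaction energies are differences between the reactant and the product, each at its lowest located minimum; the comparison is of electronic energies in the gas phase. From M06-2X/def2-TZVP to ωB97M-V/def2-TZVP this step's reaction energy goes from -17.1 kcal/mol to -14.0 kcal/mol; that is a shift of +3.1 kcal/mol. Over 203 counted steps of this class, the same change of level shifts the reaction energy by +2.9 kcal/mol in the median, by +2.5 kcal/mol to +3.4 kcal/mol in eight of ten; among those counted, this step lies inside that span. Given a further step of the class, the estimate of the reaction energy at ωB97M-V/def2-TZVP is the value at M06-2X/def2-TZVP plus 2.9 kcal/mol, allowing 0.5 kcal/mol (how far the span above reaches from its median); such a margin covers the move from one level to the other and says nothing of the error left at the second. This step by the rule: -17.1 kcal/mol plus 2.9 kcal/mol comes to -14.2 kcal/mol, against -14.0 kcal/mol at ωB97M-V/def2-TZVP; 0.2 kcal/mol apart, inside the margin.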